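Let us begin with what sits on the board. On the left we draw `Clc1ccc(/[CH:7]=[S+:6]/[O-:3])cc1`, and on the right `c1cc([C:1]#[CH:5])co1`. In the left molecule C7 carries one hydrogen and the para-chlorophenyl ring, and it is doubly bonded to S6. S6 in turn carries O3, with the formal positive charge on S6 and the formal negative charge on O3. In the right molecule C1 and C5 are joined by the triple bond: C1 carries the furan ring, and C5 carries a hydrogen and nothing else.

The reacting ends are C7 and O3 on the left, with S6 between them, and the two alkyne carbons on the right. Each end on the left must find one alkyne carbon, and we can pair them in two ways. We write one pairing in full: `Clc1ccc(/[CH:7]=[S+:6]/[O-:3])cc1.c1cc([C:1]#[CH:5])co1>>Clc1ccc([C@@H:7]2[S:6][O:3][CH:5]=[C:1]2c2ccoc2)cc1`. Here C7-C1 forms and O3-C5 forms, and we call this the substituted carbon at carbon path. In the rival pairing C7-C5 forms and O3-C1 forms, giving `Clc1ccc([C@H:7]2[CH:5]=[C:1](c3ccoc3)[O:3][S:6]2)cc1`, and we call this the substituted carbon at oxygen path. On both paths C1-C5 drops to a double bond, C7-S6 drops to a single bond, and a five-membered ring closes.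

Which pairing should we bet on? The forecaster reasoned that C7 would be the nucleophilic end of the left molecule, but this is probably mistaken: in a sulfine such as this one, that end is usually the oxygen. On that premise, it thought that O3 would be the less nucleophilic end. It reasoned that attack at C5 would be the most favourable, because the developing electron deficiency would then sit on C1, where the furan ring could stabilise it; this was a mistake on its own premise, since such a deficiency comes from attack by an electrophile, not by a nucleophile. The forecaster argued that the rival pairing would bring the two ring-bearing carbons C7 and C1 directly toward each other. The forecaster expected that the substituted carbon at oxygen path would have the lower barrier, and it guessed a size for the gap.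

Energies are given in electronic energy at ωB97M-V/def2-TZVP//B3LYP-D3(BJ)/def2-SVP in the gas phase, unless something else is named, and a barrier is counted from the separated molecules. On the ordering of the two barriers: the blind forecast that the substituted carbon at oxygen path would have the lower barrier holds: the barrier in electronic energy above the separated molecules at ωB97M-V/def2-TZVP//B3LYP-D3(BJ)/def2-SVP in the gas phase on the substituted carbon at oxygen path, 18.2 kcal/mol, is lower than that on the substituted carbon at carbon path, 20.1 kcal/mol. As for the size of the gap, the blind forecast of 3.0 kcal/mol for the gap by which the substituted carbon at oxygen path would lie below the other, both barriers taken in electronic energy above the separated molecules at ωB97M-V/def2-TZVP//B3LYP-D3(BJ)/def2-SVP in the gas phase, came out 1.1 kcal/mol too large, which counts as a hit.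

Across the fork, the barrier in electronic energy above the separated molecules at ωB97M-V/def2-TZVP//B3LYP-D3(BJ)/def2-SVP in the gas phase of the substituted carbon at oxygen path lies 1.9 kcal/mol below that of the substituted carbon at carbon path. The substituted carbon at oxygen path is favoured over the substituted carbon at carbon path, of the paths computed. Beside that gap we set a second pair of barriers: the barrier in electronic energy above the separated molecules at B3LYP-D3(BJ)/def2-SVP in the gas phase on the substituted carbon at carbon path, 8.2 kcal/mol, and that on the substituted carbon at oxygen path, 8.7 kcal/mol, are about the same. Each path ends in a five-membered ring, and the reaction energy in electronic energy between the separate, relaxed molecules of the two sides at ωB97M-V/def2-TZVP//B3LYP-D3(BJ)/def2-SVP in the gas phase on the substituted carbon at oxygen path, -53.8 kcal/mol, is lower than that on the substituted carbon at carbon path, -52.4 kcal/mol.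

Now we turn to the two transition states themselves. Bond orders are Wiberg bond orders in the IAO basis and charges are IAO charges, at B3LYP-D3(BJ)/def2-SVP. The transition state is early in both paths, and the two paths are about the same in the mean share of their change in bond order that the two forming bonds have made and the charge on C7, all at the transition state. The paths part company in their synchronicity: the synchronicity at the transition state of the substituted carbon at carbon path, 0.78, is larger than that at the transition state of the substituted carbon at oxygen path, 0.68. Between the two new bonds, at the transition state of the substituted carbon at oxygen path, C7-C5 is further along than O3-C1.

The alkyne carbons have charges of their own, and we find C1 with a charge of -0.08 e at the transition state of the substituted carbon at carbon path and C5 with a charge of -0.09 e. Across the fork we find C5 with a charge of -0.24 e at the transition state of the substituted carbon at oxygen path and C1 with a charge of 0.05 e. Next comes O3: the charge on O3 at the transition state of the substituted carbon at carbon path, -0.65 e, is more positive than that at the transition state of the substituted carbon at oxygen path, -0.74 e. Does the charge on O3 at the transition state go along with the barrier in this pair?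

In this pair the lower barrier in electronic energy above the separated molecules at ωB97M-V/def2-TZVP//B3LYP-D3(BJ)/def2-SVP in the gas phase goes with the more negative charge on O3 at the transition state.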